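Start with the groups on the reacting atoms, as drawn: `O=[C:4]1[CH2:1][C@@:3](c2cc(F)cc(F)c2)(C(F)(F)F)[O:6]1>>O=[C:4]=[CH2:1].Fc1cc(F)cc([C:3](C(F)(F)F)=[O:6])c1`. As drawn, from left to right, this step is a [2+2] cycloreversion of a beta-lactone to a ketene and a carbonyl compound. C3 carries no hydrogen: it bears a trifluoromethyl group and an aryl ring, a phenyl with fluorine at both meta positions, and it is also bonded to C1 and O6. With four different substituents, C3 is a stereocentre as drawn. C1 is a plain methylene with two hydrogens, bonded to C3 and C4. C4 is the carbonyl carbon of the lactone: it holds its own oxygen, unlabelled in the drawing, by a double bond and has single bonds to C1 and O6. O6 is the ring oxygen, linking C4 and C3. The reactant therefore has a four-membered ring of three carbons and one oxygen, and the aryl ring hangs off it at C3.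

Two bonds of that ring break, C1-C3 and O6-C4. They lie on opposite sides of the ring, so the molecule comes apart into two fragments, one holding C1 and C4, the other C3 and O6. C1-C4 rises to a double bond. C3-O6 rises to a double bond. No new bond joins atoms that were unconnected in the reactant. In the ketene `[CH2:1]=[C:4]=O`, C4 now has double bonds to C1 and to its oxygen. In the ketone `[O:6]=[C:3](c1cc(F)cc(F)c1)C(F)(F)F`, C3 is a carbonyl carbon bearing three groups in all, and the stereocentre of the reactant is gone.

The geometries come from B3LYP-D3(BJ)/def2-SVP; the barriers, electronic energies in the gas phase, count from the reactant at its lowest located minimum. Between B3LYP/def2-SVP and B3LYP-D3(BJ)/def2-SVP this step's barrier moves by -1.0 kcal/mol: from 54.1 kcal/mol to 53.1 kcal/mol. Its class, 164 steps computed alike, has a median of -0.6 kcal/mol for that change, with eight of ten from -1.1 kcal/mol to 0.0 kcal/mol: this step lies inside that span. What to allow for on a next step of this class computed alike: 0.6 kcal/mol around the barrier at B3LYP/def2-SVP with the class's median added, as in eight of ten or more of these steps. This step's own sum, 53.5 kcal/mol, misses its barrier at B3LYP-D3(BJ)/def2-SVP by 0.4 kcal/mol: within the allowance; taken as it is, the barrier at B3LYP/def2-SVP misses that at B3LYP-D3(BJ)/def2-SVP by 1.0 kcal/mol; this step is one of the 164 steps counted.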